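`N#C[C:5]#[N+:4][O-:9].O=C/[CH:1]=[CH:8]/Cl`

Five atoms make up the ring in which the bonds change: C5, N4 and O9 come from one molecule, C1 and C8 from the other. The whole reaction as drawn is `N#C[C:5]#[N+:4][O-:9].O=C/[CH:1]=[CH:8]/Cl>>N#C[C:5]1=[N:4][O:9][C@H:1](C=O)[C@H:8]1Cl`.

Take the starting materials one at a time. One is `N#C[C:5]#[N+:4][O-:9]`, a chain in which C5 is triple-bonded to N4 and N4 is bonded to O9. N4 carries a formal plus charge and O9 a formal minus charge, and the molecule as a whole is neutral. The one substituent on this chain is the cyano group on C5; the molecule has no hydrogen anywhere.

The other is `O=C/[CH:1]=[CH:8]/Cl`, an aldehyde of three carbons with a chlorine on the far end of its carbon-carbon double bond. That double bond runs between C1 and C8. C1 carries the aldehyde group and one hydrogen; C8 carries the chlorine and one hydrogen. The aldehyde group and the chlorine are drawn trans across the double bond.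

The two ends of the chain are different atoms, and so are the two ends of the double bond, which leaves two ways to pair them. In the pairing drawn here, a new bond C5-C8 forms and a new bond O9-C1 forms, while C5-N4 drops to a double bond and C8-C1 drops to a single bond.

The product is `N#C[C:5]1=[N:4][O:9][C@H:1](C=O)[C@H:8]1Cl`, a neutral five-membered ring. Going round it, the atoms run C5, N4, O9, C1, C8 and back to C5. The cyano group stays on C5, outside the ring. The aldehyde group stays on C1, so it ends up on the carbon bonded to the ring oxygen. The chlorine stays on C8, the ring carbon next to C5. C1 and C8 each keep their one hydrogen, and each is drawn as a stereocentre in the product.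

As drawn, this reaction is a 1,3-dipolar cycloaddition of a nitrile oxide to an alkene; a card of that class is counted over 40 such reactions that we have computed ourselves, each with a path that joins its two ends; all of them pair a nitrile oxide with an (E)-1,2-disubstituted alkene, come from parent structures in which the group on the nitrile oxide's carbon and the (E) group on the beta carbon of the enal are varied, and have 9 to 11 non-hydrogen atoms in all. The level is ωB97M-V/def2-TZVP//B3LYP-D3(BJ)/def2-SVP in the gas phase, the energies are electronic, and a barrier counts from the separated molecules. On the card the middle eight tenths of the barriers run from 8.7 kcal/mol to 16.8 kcal/mol, around a median of 11.9 kcal/mol. As an estimate for a member left out, the median of the others has a mean absolute error of 2.6 kcal/mol; for 45% of the members it lies within two kcal/mol. The card's estimate for this reaction, made without it, comes to 11.8 kcal/mol. Its calculated barrier is 15.0 kcal/mol. Against the card's middle eight tenths this barrier lies inside the span. At 3.2 kcal/mol too low, the estimate's miss is larger than the card's mean error of 2.6 kcal/mol. At the saddle point, for C5-C8 the card's middle eight tenths run from 2.07 Å to 2.26 Å, the card's estimate is 2.17 Å, the calculated length 2.12 Å; for O9-C1 the card's middle eight tenths run from 2.21 Å to 2.47 Å, the card's estimate is 2.35 Å, the calculated length 2.36 Å. The saddle point is early, judged by how far the bond changes have come.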